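What could be seen before any calculation, and what stayed hidden? The forecaster had the two drawn structures, the reactant `CC(=O)CC(=O)N(C)C` and the product `CN(C)C1(C)CC(=O)O1`, and the list of bonds that change. Energies, lengths at the saddle point and the degree to which each bond had changed were hidden from it. Written with labels, the step is `C[C:6](C[C:7](=O)[N:2](C)C)=[O:5]>>C[C:6]1([N:2](C)C)C[C:7](=O)[O:5]1`. The drawing alone says this: N2-C6 forms, C7-O5 forms, N2-C7 breaks, and C6-O5 drops to a single bond. The dimethylamino group leaves the amide carbon C7 and ends on the former ketone carbon C6. The ketone oxygen O5 ends bonded to C7, so a ring of four atoms closes in the product.

How would one reason from that toward a barrier? The forecaster reasoned that the amide bond draws stability from the nitrogen lone pair spreading into the carbonyl group, and that this stability would be lost on the way up. It argued that closing so small a ring should be costly, and that the nitrogen would have to bridge C6 and C7 in a tight arrangement. The forecaster thought the two methyl groups on nitrogen would help the attack on C6, but expected them to get in the way as well. From all this a costly step was expected. The forecaster judged that the product, having given up a conjugated amide and a ketone, would lie above the reactant. It inferred that the transition state should therefore be late. The new carbon-oxygen bond was expected to be already fairly short there, and the amide bond was expected to be stretched yet not severed.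

What has to be known to begin with? Whether a genuine saddle point exists and what moves in it. The optimised structure has a single imaginary frequency of 325i cm-1, and the reacting atoms form a ring of four atoms. Within that mode, C7-O5 makes up 54% of the stretching of the three forming and breaking bonds in the imaginary mode, while N2-C7 makes up 37% of the stretching of the three forming and breaking bonds in the imaginary mode.

How long is the closing ring bond at that point? The saddle point shows a C7-O5 distance of 2.00 Å at the transition state, against a C7-O5 distance of 1.37 Å at the product end of the path. On this length, the blind forecast of 1.85 Å for C7-O5 at the transition state was 0.15 Å too short, which counts as a hit.

And the amide bond that has to give way? It starts from an N2-C7 distance of 1.37 Å at the reactant end of the path, and the computed geometry has an N2-C7 distance of 1.88 Å at the transition state. The forecast of 2.05 Å for N2-C7 was 0.17 Å too long.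

Lengths alone leave open how far each bond has changed, and that calls for bond orders. A word on their definition: the bond orders are of Wiberg's kind, in the IAO basis and the charges are IAO charges, at B3LYP-D3(BJ)/def2-SVP. By that measure, N2-C6 has covered 79% of the way to its product bond order at the transition state, and N2-C7 has covered 62% of the way to its product bond order. For the ring closure, C7-O5 has covered 34% of the way to its product bond order. As for the sequence, along the path C7-O5 lags behind N2-C6, and along the path C7-O5 lags behind N2-C7. Where does that place the saddle point between the two ends? In the calculation, the three forming and breaking bonds have made 58% of their change in bond order on average at the transition state. For its position, the blind forecast that the transition state would be late does not hold: this is a central transition state.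

What does oxygen carry while it waits for its new bond? O5 goes from a charge of -0.40 e on O5 at the reactant end of the path to a charge of -0.61 e on O5 at the transition state.

Only now does the question of height come up, and it needs a convention: barriers are counted from the minimum at the reactant end of the path; unless something else is named they are given in electronic energy, in the gas phase, at ωB97M-V/def2-TZVP//B3LYP-D3(BJ)/def2-SVP. Between reactant and product the calculation finds a 13.1 kcal/mol reaction energy in electronic energy between the minima at the two ends of the path at ωB97M-V/def2-TZVP//B3LYP-D3(BJ)/def2-SVP in the gas phase. Does the height hang on the functional? Two other treatments can be asked: one yields a 63.5 kcal/mol barrier in electronic energy above the minimum at the reactant end of the path at B3LYP-D3(BJ)/def2-SVP in the gas phase. Another yields a 64.2 kcal/mol barrier in electronic energy above the minimum at the reactant end of the path at M06-2X/def2-TZVP//B3LYP-D3(BJ)/def2-SVP in the gas phase. The third treatment brings a 61.8 kcal/mol barrier in electronic energy above the minimum at the reactant end of the path at ωB97M-V/def2-TZVP//B3LYP-D3(BJ)/def2-SVP in the gas phase. Set against that number, the blind forecast of 52.0 kcal/mol for the barrier in electronic energy above the minimum at the reactant end of the path at ωB97M-V/def2-TZVP//B3LYP-D3(BJ)/def2-SVP in the gas phase was 9.8 kcal/mol too low.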